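`C[C:2](c1ccccc1)=[N+:6]=[N-:7].N#C[C:8]#[CH:1]>>C[C@:2]1(c2ccccc2)[N:6]=[N:7][CH:1]=[C:8]1C#N`

`COC(=O)[C:2](C)=[N+:6]=[N-:7].N#C[C:8]#[CH:1]>>COC(=O)[C@:2]1(C)[N:6]=[N:7][CH:1]=[C:8]1C#N`

The pair shown is made of two reactions of a single class: from left to right as drawn, a 1,3-dipolar cycloaddition of a diazo compound to an alkyne each time.

Both reactions have the same alkyne on the left-hand side, with the cyano group on C8 and a hydrogen on C1. Beside it stands a diazo compound with a methyl group on C2. On the right-hand side, each member has one molecule, containing a ring of five atoms: C2, N6, N7, C1 and C8. Two bonds are new on that side, C2-C8 and N7-C1, and they are the same in both members. C2-N6 drops to a single bond, and the triple bond C8-C1 of the alkyne is a double bond in the ring. The formal charges on N6 and N7 are gone. No pair of atoms bonded on the left-hand side has lost its connection on the right-hand side. The one group that is changed is the group on C2: a phenyl ring in the phenyl member and a methoxycarbonyl group in the methoxycarbonyl member. On the left-hand side, it stands directly on C2, an atom whose bonds change. On the right-hand side, it stands on that same atom, now a ring atom that also bears the methyl group and is bonded to N6 and C8.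

The level B3LYP-D3(BJ)/def2-SVP and electronic energy are common to the four reaction energies; either member's reaction energy is a difference between the separate, relaxed molecules of the two sides: right-hand side less left-hand side; the structures of reactants and products were optimised once, in the gas phase, and both media use them; lower means more negative or less positive, and a lower member is named only where the two differ by more than 1.0 kcal/mol.

In the gas phase, -49.7 kcal/mol is computed as the reaction energy of the phenyl member, -45.0 kcal/mol as that of the methoxycarbonyl member; the two differ by 4.7 kcal/mol, with the phenyl member the lower.

The phenyl member's reaction energy in a conductor-like polarizable continuum model of toluene amounts to -49.7 kcal/mol, the methoxycarbonyl member's to -45.4 kcal/mol: the phenyl member is lower in reaction energy by 4.3 kcal/mol.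

Run the methoxycarbonyl member's reaction forwards and the phenyl member's backwards, on paper: the energy of that exchange is the methoxycarbonyl member's reaction energy less the phenyl member's.

Putting the conductor-like model of toluene in place of the gas phase shifts the phenyl member's reaction energy by 0.0 kcal/mol and the methoxycarbonyl member's by -0.4 kcal/mol; that takes the difference from +4.7 kcal/mol to +4.3 kcal/mol: a change of 0.4 kcal/mol.

For this class the count runs over 329 pairs, which draw on 315 reactions: 0.3 kcal/mol is the median size of a difference's change, 0.5 kcal/mol that of a reaction energy's shift; in eight pairs out of ten the change is 0.8 kcal/mol or less; for the 261 pairs that can be ranked in the gas phase, the ranking in the conductor-like model of toluene is the same in 241, reversed in none and too close to call in 20; this pair was itself counted.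

In the case of one more pair from this class, the difference in the conductor-like model of toluene can be put equal to the one in the gas phase, a rule that is off by 0.8 kcal/mol or less eight times out of ten; of the 261 ranked pairs the ranking survives in 241; single reaction energies are shifted more, but less than twice as much: 0.5 kcal/mol against 0.3 kcal/mol in the median; the accuracy of the continuum model is not what these counts test.

This pair's own difference changes by 0.4 kcal/mol between the two settings, within the rule's 0.8 kcal/mol; the ranking is the same both times: the phenyl member lies lower in the gas phase and in the conductor-like model of toluene.

How often such an estimate holds was counted on some computed cases of the class; for further cases it may hold less often.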